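Read from the drawn structure, the reactant `C[C:2]1([CH2:1][NH2:8])[N:4]=[N:3]1` is a three-membered ring made of C2, N3 and N4, with a double bond between the two nitrogens. C2 is the only carbon of that ring, and it carries two groups: a methyl group and the methylene carbon C1, which in turn bears the amino nitrogen N8. One of the hydrogens on N8 is H8. The reacting atoms are thus a chain that runs from H8 over N8, C1 and C2 to N3.

The products are `C[C:2]1=[N:4][NH:3]1` and `[NH:8]=[CH2:1]`. Comparing the two sides gives the changes bond by bond. N8-H8 breaks, and N3-H8 forms, so the hydrogen passes from the amino group to a ring nitrogen. C2-C1 breaks, and with it the side chain leaves as a separate molecule. In that fragment C1-N8 rises to a double bond. In the three-membered ring, which survives, C2-N4 rises to a double bond and N4-N3 drops to a single bond. At the saddle point the reacting atoms form a ring of five atoms. The methyl group on C2 is carried through unchanged.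

The saddle point and the minima on both sides of it were optimised at B3LYP-D3(BJ)/def2-SVP; every other level is a single point on those geometries. Two things are open. By how much does the barrier move when the level changes, and how high does it stand at each level?

An energy convention comes in at this point: energies are given in electronic energy at B3LYP-D3(BJ)/def2-SVP in the gas phase, unless something else is named, and a barrier is counted from the minimum at the reactant end of the path.

The dispersion term is treated by itself: at B3LYP-D3(BJ)/def2-SVP, in electronic energy, the D3(BJ) dispersion term moves the barrier, counted from the minimum at the reactant end of the path, by 0.4 kcal/mol, which counts as about the same. Next come the two levels with the triple-zeta basis set. According to the calculation, going from B3LYP-D3(BJ)/def2-SVP to M06-2X/def2-TZVP//B3LYP-D3(BJ)/def2-SVP, in electronic energy in the gas phase, raises the barrier, counted from the minimum at the reactant end of the path, by 7.3 kcal/mol. For the other of the two, going from B3LYP-D3(BJ)/def2-SVP to ωB97M-V/def2-TZVP//B3LYP-D3(BJ)/def2-SVP, in electronic energy in the gas phase, raises the barrier, counted from the minimum at the reactant end of the path, by 7.8 kcal/mol.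

What these shifts show is restricted to this one saddle point and these four levels, and they carry no ranking of the levels. The reaction energies can be set down in the same order. At the geometry's own level the calculation gives a reaction energy of 34.7 kcal/mol in electronic energy between the minima at the two ends of the path at B3LYP-D3(BJ)/def2-SVP in the gas phase. With the dispersion term left out it gives a reaction energy of 33.2 kcal/mol in electronic energy between the minima at the two ends of the path at B3LYP/def2-SVP//B3LYP-D3(BJ)/def2-SVP in the gas phase. The third value is a reaction energy of 37.6 kcal/mol in electronic energy between the minima at the two ends of the path at M06-2X/def2-TZVP//B3LYP-D3(BJ)/def2-SVP in the gas phase. The fourth is a reaction energy of 36.0 kcal/mol in electronic energy between the minima at the two ends of the path at ωB97M-V/def2-TZVP//B3LYP-D3(BJ)/def2-SVP in the gas phase.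

There remain the barriers themselves: with the saddle point and the minima on both sides kept as optimised at B3LYP-D3(BJ)/def2-SVP, the barrier in electronic energy above the minimum at the reactant end of the path in the gas phase comes to 61.8 kcal/mol at B3LYP-D3(BJ)/def2-SVP, 62.3 kcal/mol at B3LYP/def2-SVP, 69.2 kcal/mol at M06-2X/def2-TZVP and 69.6 kcal/mol at ωB97M-V/def2-TZVP.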